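On seeing `[CH:3](=[CH:5]\c1c(O)nc(O)nc1C)/C(N[C@H]([C@@H](C)O)[C@H]1[C@@H]([C@H](O)[C@H](O)[C@H](O1)SC)O)=O.[CH:7]1C[CH:4]=[CH:2][CH:1]=1>>[CH:1]1=[CH:2][C@H:4]2[C@H:3]([C@H:5](c3c(nc(O)nc3C)O)[C@@H:7]1C2)C(N[C@@H]([C@H]1[C@H](O)[C@H](O)[C@H](O)[C@@H](SC)O1)[C@@H](C)O)=O`, the forecaster thought that the diene should be locked in its reactive shape and need little preparation. This is a Diels-Alder reaction. The forecaster was shown the structures, the changing bonds, the method and the questions, and no number. In the product C5-C7 and C3-C4 are new bonds. The alkene carbon C3 bears the amide carbonyl group, and C5 bears a six-membered ring with two nitrogen atoms.

The forecaster reasoned that the alkene would be only moderately activated. It argued that an amide should be a weaker acceptor than an ester or a ketone, since nitrogen would donate into the carbonyl group. It thought that conjugation between the ring and the alkene would be partly lost on reaction. It expected the methyl and hydroxyl groups flanking the ring's link to C5 to twist that ring. The hydroxyl groups were thought to feed electron density into the ring. The forecaster also judged that contact between the partners would give a stabilization that should be partly lost at the barrier top. It concluded that the barrier should be somewhat higher than for a simple acrylamide.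

For the two new bonds, the forecaster reasoned that the amide would polarize the alkene and make C5 the electrophilic end. A shorter C5-C7 was expected, since the ring should stabilize developing positive character at C5. The forecaster judged that the ortho groups and the ring's own acceptor character would pull the other way. It concluded that only a modest difference between C5-C7 and C3-C4 would remain.

Coordinates and energies were computed with a neural network potential named OrbMol v2. The potential approximates ωB97M-V/def2-TZVPD. A small network trained on like steps at the potential's target DFT level corrected geometries and energies alike. Throughout, the zero is the partners' complex, in gas-phase electronic energy. The computation yields a 22.9 kcal/mol barrier, and the blind forecast of 20.0 kcal/mol for the barrier came out 2.9 kcal/mol too low. For the step as a whole, the energy balance is a -16.2 kcal/mol reaction energy, between the path's two minima. The barrier starts from a single arrangement and conformer of the partners, and a lower one is not ruled out.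

Now the bonds. In the reactants C3-C5, C7-C1 and C2-C4 are drawn as double bonds and C1-C2 as a single bond. In the product C1-C2 is a double bond, and the other three are single bonds. Here Wiberg bond orders and charges were computed with GFN2-xTB. The saddle point carries a bond order of 0.36 for C5-C7 in the transition state and a bond order of 0.32 for C3-C4. The alkene of the substrate shows a bond order of 1.41 for C3-C5. The ring of the cyclopentadiene has a bond order of 1.44 for C7-C1, a bond order of 1.42 for C1-C2 and a bond order of 1.45 for C2-C4.

The distances remain. The product has C5-C7 at 1.57 Å at the end of the path and a C3-C4 distance of 1.56 Å at the product end of the path. The computed saddle point shows C5-C7 measuring 2.15 Å in the transition state; the guess of 2.15 Å for C5-C7 turned out right to the printed digit. The second new bond shows C3-C4 at 2.21 Å at the saddle point, and the guess of 2.26 Å for C3-C4 lay 0.05 Å too long. The carbonyl group on the alkene lies under the diene (endo), and the other approach is not told here.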